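`C[C:3](O)([C:6](N)=[O:1])[C:7](N)=O`

Question: what does replacing the hydroxy group on C3 by an amino group do to the barrier of this carbamoyl shift from carbon to oxygen, and what does it do to the transition state?

Answer. The structures come first. The hydroxy member is `C[C:3](O)([C:6](N)=[O:1])[C:7](N)=O>>C/[C:3](O)=[C:6](/N)[O:1][C:7](N)=O` and the amino member is `C[C:3](N)([C:6](N)=[O:1])[C:7](N)=O>>C/[C:3](N)=[C:6](/N)[O:1][C:7](N)=O`. In each reactant C3 carries four groups: a methyl group, the varied group, and two primary amide groups through C6 and C7. O1 is the carbonyl oxygen on C6. Between reactant and product C3-C7 breaks and C7-O1 forms. C3-C6 rises to a double bond, and C6-O1 drops to a single bond. The four reacting atoms C3, C6, O1 and C7 make up a ring of four at the saddle point. The varied group sits directly on C3, an atom that gives up one bond, and it is not itself part of that ring. Nothing else differs between the two members.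

From the structures alone, the forecaster reasoned that C3 would flatten at the saddle point and take on the character of an alkene carbon conjugated with the group on C6. It reasoned that nitrogen would be the stronger pi donor toward this developing double bond, so the amino saddle point should be the better stabilised one. The forecaster thought that the hydroxy group could hold on to a neighbouring carbonyl oxygen through its own hydrogen in the reactant, and that this contact would stabilise the reactant more than the saddle point. Both effects were expected to point the same way. The forecaster judged that the gap should stay limited, since the varied group would not belong to the forming or breaking bonds.

Now the energies are needed, and for them the level is B3LYP-D3/TZVP in the gas phase and the energies are given in electronic energy, unless something else is named; a barrier is counted from the reactant as the data set optimised it on its own. The energies are the RGD1 data set's own, at B3LYP-D3/TZVP; the set assigned each saddle point to its reaction with a trained classifier and reports no path followed from any of them at a DFT level; bond orders and charges are ours, at B3LYP-D3(BJ)/def2-SVP on the data set's geometries. On the two barriers: the blind forecast that the amino member would have the lower barrier holds: the barrier in electronic energy at B3LYP-D3/TZVP in the gas phase (above the reactant as the data set optimised it on its own) for the amino member, 69.7 kcal/mol, is lower than that for the hydroxy member, 73.9 kcal/mol. The calculation finds that the barrier in electronic energy at B3LYP-D3/TZVP in the gas phase (above the reactant as the data set optimised it on its own) of the hydroxy member lies 4.2 kcal/mol above that of the amino member. On the size of this gap: the blind forecast of 3.0 kcal/mol for the gap by which the amino member would lie below the other, both barriers taken in electronic energy at B3LYP-D3/TZVP in the gas phase (above the reactant as the data set optimised it on its own), came out 1.2 kcal/mol too small, which counts as a hit.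

Next comes the saddle point of each member, and here by bond order is meant the Wiberg bond order in the IAO basis, at B3LYP-D3(BJ)/def2-SVP on the data set's geometries. The bond to ask about next is C3-C7, which carries the varied group at one of its atoms, and then C7-O1. The calculation finds that the two members are about the same in the mean share of their change in bond order that the two forming and breaking bonds have made, the share of its change in bond order that C7-O1 has made, the share of its change in bond order that C3-C7 has made and the synchronicity, all at the transition state. On the position of the saddle point, the transition state is late in both members. What remains is the product side, where the varied group stands on the new double bond: the reaction energy in electronic energy at B3LYP-D3/TZVP in the gas phase (between the molecules of the two sides, each as the data set optimised it on its own) for the hydroxy member, 31.5 kcal/mol, is higher than that for the amino member, 25.1 kcal/mol.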